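Two molecules stand at the start of all four paths: the diene `C[C:9]([CH:4]=[CH2:1])=[CH2:5]` and the aldehyde `c1coc(C[CH:3]=[O:8])c1`. What differs is which end of the diene meets which end of the aldehyde's carbonyl group and, for each such pairing, a name: endo or exo. A careful reader wants the bonds settled before anything is claimed about them.

On the meta paths the reaction is drawn as `C[C:9]([CH:4]=[CH2:1])=[CH2:5].c1coc(C[CH:3]=[O:8])c1>>C[C:9]1=[CH:4][CH2:1][O:8][C@H:3](Cc2ccco2)[CH2:5]1`. Here C5-C3 forms and C1-O8 forms. On the para paths the drawing is `C[C:9]([CH:4]=[CH2:1])=[CH2:5].c1coc(C[CH:3]=[O:8])c1>>C[C:9]1=[CH:4][CH2:1][C@@H:3](Cc2ccco2)[O:8][CH2:5]1`. Here C1-C3 forms and C5-O8 forms. C5 is the diene end next to C9, the atom bearing the methyl group, and C1 is the end next to C4. On each path C3-O8, C1-C4 and C5-C9 drop to single bonds and C9-C4 rises to a double bond. The furan ring, tied through a methylene group to C3, takes no part in any drawn change. The endo meta path ends in `CC1=CCO[C@H](Cc2ccco2)C1`, the exo meta path in `CC1=CCO[C@@H](Cc2ccco2)C1`, and the two para paths in one and the same drawn structure, `CC1=CC[C@@H](Cc2ccco2)OC1`. The two meta structures are mirror images, but the hand drawn is arbitrary: each path gives both enantiomers of its product. Each of these products holds a ring of six atoms with one oxygen in it.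

What is still open? How close have the atoms come at each transition state? How high is each barrier, and how far apart do the barriers lie? Do the ends of the two sides differ in energy at all? The drawings answer none of these.

Begin with distance, the one question that needs no energy scale. The endo meta path shows lengths of 2.03 Å for C5-C3 and 2.05 Å for C1-O8 at the transition state of the endo meta path. The exo meta path shows lengths of 2.02 Å for C5-C3 and 2.10 Å for C1-O8 at the transition state of the exo meta path. Turning to the other pairing, the endo para path shows lengths of 2.03 Å for C1-C3 and 2.06 Å for C5-O8 at the transition state of the endo para path. The exo para path shows lengths of 2.05 Å for C1-C3 and 2.06 Å for C5-O8 at the transition state of the exo para path. In all four, endo or exo, the reacting atoms form a ring of six atoms at the transition state.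

Eight distances now stand, and what they leave open is the height of each saddle point. Here the level is ωB97M-V/def2-TZVP//B3LYP-D3(BJ)/def2-SVP in the gas phase, energies are told in electronic energy and a barrier is measured from the separated molecules, save where something else is named. Setting all four paths side by side, in rising order of the barrier in electronic energy above the separated molecules at ωB97M-V/def2-TZVP//B3LYP-D3(BJ)/def2-SVP in the gas phase: the endo meta path, 22.8 kcal/mol; the exo meta path, 23.9 kcal/mol, and the endo para path, 24.8 kcal/mol, about the same; the exo para path, 26.2 kcal/mol.

Which comparison has to be looked at closely? Take the two meta paths, which share their new bonds and differ by name alone: the barrier in electronic energy above the separated molecules at ωB97M-V/def2-TZVP//B3LYP-D3(BJ)/def2-SVP in the gas phase of the endo meta path lies 1.1 kcal/mol below that of the exo meta path. Of these two, the endo meta path is favoured over the exo meta path, of the paths computed. Now hold the name fixed and change the pairing: the barrier in electronic energy above the separated molecules at ωB97M-V/def2-TZVP//B3LYP-D3(BJ)/def2-SVP in the gas phase of the endo para path lies 2.0 kcal/mol above that of the endo meta path. Changing both at once, the barrier in electronic energy above the separated molecules at ωB97M-V/def2-TZVP//B3LYP-D3(BJ)/def2-SVP in the gas phase of the endo meta path lies 3.4 kcal/mol below that of the exo para path.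

A sceptic next asks about the far side of the reaction: do the products on the two sides of the fork differ? In the calculation, in rising order of the reaction energy in electronic energy between the separate, relaxed molecules of the two sides at ωB97M-V/def2-TZVP//B3LYP-D3(BJ)/def2-SVP in the gas phase: the endo meta path, -30.1 kcal/mol, and the exo meta path, -30.1 kcal/mol, and the endo para path, -30.0 kcal/mol, and the exo para path, -30.0 kcal/mol, about the same.

That leaves the saddle points themselves. The charges are IAO charges and the bond orders are of Wiberg's kind, in the IAO basis, at B3LYP-D3(BJ)/def2-SVP. Where on the path do they stand? The transition state is central in all four paths. Which new bond has come further on the exo meta path? There, the answer is plain: at the transition state of the exo meta path, C1-O8 is less advanced than C5-C3.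

And the charges on the carbonyl atoms as they meet the diene? The endo meta path carries 0.17 e on C3 at the transition state of the endo meta path and -0.45 e on O8. The exo meta path carries 0.17 e on C3 at the transition state of the exo meta path and -0.46 e on O8. The endo para path carries 0.17 e on C3 at the transition state of the endo para path and -0.45 e on O8. The exo para path carries 0.16 e on C3 at the transition state of the exo para path and -0.45 e on O8.

The diene ends deserve the same look. The endo meta path has -0.30 e on C5 at the transition state of the endo meta path and -0.13 e on C1. The endo para path has -0.29 e on C1 at the transition state of the endo para path and -0.14 e on C5.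

One check remains: how do the barriers look with the method that produced the geometries? The endo meta path has a 17.8 kcal/mol barrier in electronic energy above the separated molecules at B3LYP-D3(BJ)/def2-SVP in the gas phase on the endo meta path. The exo meta path comes to an 18.5 kcal/mol barrier in electronic energy above the separated molecules at B3LYP-D3(BJ)/def2-SVP in the gas phase on the exo meta path. The endo para path shows a 19.3 kcal/mol barrier in electronic energy above the separated molecules at B3LYP-D3(BJ)/def2-SVP in the gas phase on the endo para path. The exo para path has a 20.3 kcal/mol barrier in electronic energy above the separated molecules at B3LYP-D3(BJ)/def2-SVP in the gas phase on the exo para path.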